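Notes to self: the bonds to make and break carry their labels in `CCC[C:4](CCC)=[O+:6][O-:9].C[OH:7]>>CCC[C:4](CCC)([O:6][OH:9])[O:7]C`: C4-O7 and O9-H7 are the new ones, and O7-H7 is the one that breaks. As drawn, from left to right, this step is an addition of the O-H bond of a single water or alcohol molecule across a carbonyl oxide, computed in the gas phase. On the left stand two molecules. The carbonyl oxide is `CCC[C:4](CCC)=[O+:6][O-:9]`, and its carbon C4 carries two identical propyl chains. As drawn, O6 bears a formal plus charge and the terminal oxygen O9 a formal minus charge. The alcohol is methanol, `C[OH:7]`, where O7 bears a methyl group and H7. On the right stands one molecule, `CCC[C:4](CCC)([O:6][OH:9])[O:7]C`. C4-O7 forms, joining the methanol oxygen to the carbon of the oxide, and O7 now stands on C4 as the oxygen of a methoxy group. O7-H7 breaks and O9-H7 forms, which passes H7 from the methanol oxygen to the terminal oxygen of the oxide, and that end becomes a hydroperoxy group. C4-O6 drops to a single bond. The formal plus charge on O6 and the formal minus charge on O9 are gone from the product. On the product side C4 is a saturated carbon with four single bonds. Its two propyl chains are alike, so C4 is no stereocentre in the product. Throughout this class two molecules become one; each reaction energy is the difference between the separate, relaxed molecules of the two sides: what the product side has, less what the reactant side has; a single level serves throughout, B3LYP-D3(BJ)/def2-SVP in the gas phase, for geometries and harmonic frequencies too; 298.15 K, every species an ideal gas at 1 atm. This step has an electronic reaction energy of -43.3 kcal/mol; in free energy it stands at -27.0 kcal/mol: a correction of +16.3 kcal/mol. The entropy term alone comes to +13.8 kcal/mol: the product is one molecule where two moved and turned freely, and that motion is now vibration; the rest of the correction, +2.5 kcal/mol, is zero-point energy and thermal enthalpy. Whatever the class, over 22,021 computed steps in which two molecules become one, the largest with 28 non-hydrogen atoms, the median correction is +18.1 kcal/mol, four in five from +16.1 kcal/mol to +19.7 kcal/mol; for a similar step of a class not counted here: add 18.1 kcal/mol to its electronic reaction energy; margin 2.0 kcal/mol. That margin comes from the classes counted, most of them cycloadditions, and does not hold for every class: many steps that join two molecules add only about 15 kcal/mol. Among 95 counted steps of this class the median correction is +15.4 kcal/mol; +13.6 kcal/mol to +16.6 kcal/mol holds four in five; this step's own correction lies inside that range. The reaction energy in free energy of a further step of this class is estimated by its electronic reaction energy plus 15.4 kcal/mol, the margin being 1.8 kcal/mol, that range's farthest reach from its median; the margins told here describe the correction's spread, not the reaction energy's accuracy. Worked on this step, the rule by the count of molecules gives -25.2 kcal/mol; computed: -27.0 kcal/mol; 1.8 kcal/mol apart, inside the count's margin of 2.0 kcal/mol. By the class's rule the estimate is -43.3 kcal/mol plus 15.4 kcal/mol, or -27.9 kcal/mol: a gap of 0.9 kcal/mol to the computed -27.0 kcal/mol, inside that rule's margin of 1.8 kcal/mol; of the two the class's rule lands nearer.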